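The groups beside the reacting atoms can be read off `Cl/[CH:5]=[CH:9]\[CH:2]=[CH2:3].FC(F)[CH:1]=[O:4]>>FC(F)[C@@H:1]1[CH2:3][CH:2]=[CH:9][C@@H:5](Cl)[O:4]1`: chlorine sits on C5, which is double-bonded to C9, C3 at the far end of the chain is a methylene end, and the difluoromethyl group sits on the aldehyde carbon C1, which is double-bonded to O4. As drawn, from left to right, this step is a hetero-Diels-Alder reaction of a diene with a heterodienophile. C3-C1 forms and C5-O4 forms, so a six-membered ring closes that holds O4. C2-C9 rises to a double bond, while C3-C2, C9-C5 and C1-O4 each drop to a single bond. The path treated here runs through the endo transition state, with the difluoromethyl group as the reference group.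

The forecaster reasoned that the two fluorines would pull density from C1 and lower its empty orbital. That should favour attack by C3. The forecaster judged that the chlorine on C5 would do little electronically. The forecaster argued that its cis placement would cost some energy next to the inner hydrogen on C3. The forecaster thought that a carbonyl would be a poorer partner than an alkene. A barrier above that of an all-carbon system was therefore expected. For the overall change, the forecaster reasoned that two pi bonds would become two sigma bonds. The step should then run downhill. The forecaster assumed that the loss of the diene's conjugation would take back part of that gain.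

Unless the sentence names something else, read every energy as electronic energy at ωB97M-V/def2-TZVP on geometries from B3LYP-D3(BJ)/def2-SVP in the gas phase and every barrier as measured from the separated molecules. The calculation gives a 24.8 kcal/mol barrier in electronic energy above the separated molecules at ωB97M-V/def2-TZVP//B3LYP-D3(BJ)/def2-SVP in the gas phase. The blind forecast of 28.0 kcal/mol for the barrier in electronic energy above the separated molecules at ωB97M-V/def2-TZVP//B3LYP-D3(BJ)/def2-SVP in the gas phase turned out 3.2 kcal/mol too high.

Zero-point energy is the vibrational energy that a molecule keeps even in its lowest vibrational level. With this term included, the saddle point has a 26.9 kcal/mol barrier in electronic energy with zero-point energy above the separated molecules at ωB97M-V/def2-TZVP//B3LYP-D3(BJ)/def2-SVP in the gas phase. Enthalpy brings a 25.7 kcal/mol barrier in enthalpy above the separated molecules at ωB97M-V/def2-TZVP//B3LYP-D3(BJ)/def2-SVP in the gas phase. The next kind of energy is free energy, where the step has a 40.8 kcal/mol barrier in free energy (harmonic, 1 atm) above the separated molecules at ωB97M-V/def2-TZVP//B3LYP-D3(BJ)/def2-SVP in the gas phase. The same harmonic treatment with the standard state changed brings a 38.9 kcal/mol barrier in free energy (harmonic, 1 M) above the separated molecules at ωB97M-V/def2-TZVP//B3LYP-D3(BJ)/def2-SVP in the gas phase. Treating the low modes after Grimme, the calculation arrives at a 41.1 kcal/mol barrier in free energy (low modes after Grimme, 1 atm) above the separated molecules at ωB97M-V/def2-TZVP//B3LYP-D3(BJ)/def2-SVP in the gas phase. With the standard state changed, that treatment brings a 39.2 kcal/mol barrier in free energy (low modes after Grimme, 1 M) above the separated molecules at ωB97M-V/def2-TZVP//B3LYP-D3(BJ)/def2-SVP in the gas phase.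

The count can also start at the other zero, the complex that the two partners form. From there the step has a 24.5 kcal/mol barrier in electronic energy above the complex of the two partners at ωB97M-V/def2-TZVP//B3LYP-D3(BJ)/def2-SVP in the gas phase. The same zero in enthalpy brings a 24.1 kcal/mol barrier in enthalpy above the complex of the two partners at ωB97M-V/def2-TZVP//B3LYP-D3(BJ)/def2-SVP in the gas phase. With the low modes after Grimme, the complex lies beneath the saddle point by a 28.1 kcal/mol barrier in free energy (low modes after Grimme, 1 atm) above the complex of the two partners at ωB97M-V/def2-TZVP//B3LYP-D3(BJ)/def2-SVP in the gas phase.

The step leads to the ring. The path ends with a reaction energy of -33.3 kcal/mol in electronic energy between the minima at the two ends of the path at ωB97M-V/def2-TZVP//B3LYP-D3(BJ)/def2-SVP in the gas phase. A second value is a reaction energy of -31.0 kcal/mol in electronic energy between the minima at the two ends of the path at B3LYP-D3(BJ)/def2-SVP in the gas phase. The two sides also have a reaction energy of -38.2 kcal/mol in electronic energy between the separate, relaxed molecules of the two sides at ωB97M-V/def2-TZVP//B3LYP-D3(BJ)/def2-SVP in the gas phase. The blind forecast of -24.0 kcal/mol for the reaction energy in electronic energy between the separate, relaxed molecules of the two sides at ωB97M-V/def2-TZVP//B3LYP-D3(BJ)/def2-SVP in the gas phase turned out 14.2 kcal/mol too high.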